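The dimethylcarbamoyl member: `CC(C)/[CH:1]=[S+:8]/[O-:3].CN(C)C(=O)[CH:2]=[CH2:7]>>CC(C)[C@@H:1]1[S:8][O:3][CH2:7][C@H:2]1C(=O)N(C)C`

The propyl member: `CC(C)/[CH:1]=[S+:8]/[O-:3].CCC[CH:2]=[CH2:7]>>CCC[C@@H:2]1[C@@H:1](C(C)C)[S:8][O:3][CH2:7]1`

Read from left to right, both reactions drawn here are of one class: each is a 1,3-dipolar cycloaddition of a sulfine (a thiocarbonyl oxide) to an alkene.

One group separates the two members: C2 of the alkene bears a dimethylcarbamoyl group in the dimethylcarbamoyl member and a propyl group in the propyl member. The changed group stands directly on a reacting atom, C2. The dimethylcarbamoyl group is attached to C2 through its carbonyl carbon, the propyl group through a methylene carbon. Both members share one sulfine: C1 carries an isopropyl group and a hydrogen and is double-bonded to S8, and S8, with the formal positive charge, is bonded to O3, with the formal negative charge. The alkene is the dimethylamide of acrylic acid in the dimethylcarbamoyl member and a straight-chain pentene in the propyl member, and in each C2 is double-bonded to the methylene end C7. In both reactions two bonds form, C1-C2 and O3-C7. As drawn, no bond breaks: C1-S8 drops to a single bond, and C2-C7 drops to a single bond. Each product is a saturated five-membered ring, an oxathiolane, running through C1, S8, O3, C7 and C2, with the isopropyl group on C1 and the changed group on C2.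

One set of geometries, from the gas phase, serves both media; both members' barriers are counted from the separated molecules; at 1.0 kcal/mol or less a gap counts as too close to call; the numbers compared are electronic energies at B3LYP-D3(BJ)/def2-SVP. The members are compared by their exo transition states, and the endo ones are left out. The dimethylcarbamoyl member's barrier stands at 5.6 kcal/mol and the propyl member's at 11.0 kcal/mol in the gas phase: the dimethylcarbamoyl member has the lower barrier, by 5.4 kcal/mol. In a conductor-like polarizable continuum model of acetonitrile the barrier is 9.4 kcal/mol for the dimethylcarbamoyl member and 12.7 kcal/mol for the propyl member; between the two lies a gap of 3.3 kcal/mol, the dimethylcarbamoyl member being the lower. The dimethylcarbamoyl member's barrier moves by +3.8 kcal/mol from the gas phase to the conductor-like model of acetonitrile, the propyl member's by +1.7 kcal/mol; with its sign, as the propyl member's barrier less the dimethylcarbamoyl member's, the gap reads +5.4 kcal/mol and then +3.3 kcal/mol: a move of 2.1 kcal/mol. Among 436 counted pairs that 356 reactions of the class form, barriers move by 2.2 kcal/mol in the median, gaps by 0.7 kcal/mol, each taken without its sign; in eight of ten pairs the gap moves by 1.1 kcal/mol at most; 297 of the pairs have a gap that is called in the gas phase: in the conductor-like model of acetonitrile the order is kept in 252 of these, turned round in none and too close to call in 45; the count takes in this pair too. If a further pair of this class is in question, the gap in the conductor-like model of acetonitrile is usually found within 1.1 kcal/mol of the gap in the gas phase; a barrier by itself moves by 2.2 kcal/mol in the median, at least twice as far as a gap (0.7 kcal/mol); none of these numbers says how accurate the continuum model is. For this pair the gap's move is 2.1 kcal/mol: beyond the 1.1 kcal/mol that covers eight cases of ten; the pair's order holds: the dimethylcarbamoyl member has the lower barrier in the gas phase and in the conductor-like model of acetonitrile.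

How often such an estimate holds was counted on some computed cases of the class; for further cases it may hold less often.

The def2-SVP basis is too small for the bonds of oxidised sulfur. B3LYP-D3(BJ)/def2-SVP puts the gas-phase barriers too low: on the same geometries ωB97M-V/def2-TZVP gives 17.8 kcal/mol for the dimethylcarbamoyl member and 21.8 kcal/mol for the propyl member.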